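Let us put the reactant on the board, `[CH3:8][C:7](N)([NH2:9])[CH:5]=O`, and look at what surrounds the aldehyde carbon. We see a carbon, C7, that carries a methyl group and two amino groups. C7 is also bonded to the aldehyde carbon C5, which holds an oxygen and one hydrogen of its own. We need two sets of labels. Written for the amino side, the reactant is `C[C:7](N)([CH:5]=O)[NH2:9]`, with N9 as one amino nitrogen and H9 as a hydrogen on it. Written for the methyl side, it is `N[C:7](N)([CH:5]=O)[CH3:8]`, with C8 as the methyl carbon and H8 as one of its hydrogens.

All three channels break C7-C5 and give formaldehyde, `C=O`. Channel 3 is drawn as `C[C:7](N)([CH:5]=O)[NH2:9]>>[H]/[N:9]=[C:7](/C)N.O=[CH2:5]`. Here C5-H9 forms, N9-H9 breaks, C7-C5 breaks and C7-N9 rises to a double bond. Channel 2 is drawn as `C[C:7](N)([CH:5]=O)[NH2:9]>>[H]/[N:9]=[C:7](\C)N.O=[CH2:5]`. The same four bonds change. We have to look closely at the two products: channel 3 gives `[H]/[N:9]=[C:7](/C)N` and channel 2 gives `[H]/[N:9]=[C:7](\C)N`. They differ in which side of the C7-N9 double bond carries the hydrogen left on N9. Channel 1 is drawn as `N[C:7](N)([CH:5]=O)[CH3:8]>>N[C:7](N)=[CH2:8].O=[CH2:5]`. Now C5-H8 forms, C8-H8 breaks, C7-C5 breaks and C7-C8 rises to a double bond, and the other product is `C=C(N)N`. In each channel the reacting atoms form a ring of four atoms at the saddle point.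

Before any number goes up, let us hear what a forecaster made of these drawings. The forecaster reasoned that a carbon-hydrogen bond of the methyl group would be stiff and unpolarised. It reasoned that the methyl carbon would have no lone pair to offer. The forecaster judged that the product of channel 1 would be poorly stabilised. For channels 2 and 3, the forecaster reasoned that the nitrogen-hydrogen bond would be more polar and more willing to release its hydrogen. It expected the lone pair on N9 to assist the departure of C5. It expected the new carbon-nitrogen double bond to be conjugated with the second amino group. The forecaster thought that the hydrogen left on N9 would avoid the methyl group in channel 3. It thought that in channel 2 this hydrogen would press against the methyl group and that the nitrogen lone pair would face the amino lone pair. The forecaster expected that channel 3 would lie slightly below channel 2, and that channel 1 would come clearly last.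

What follows is electronic energy at B3LYP-D3/TZVP in the gas phase wherever nothing else is named, with each barrier counted from the reactant as the data set optimised it on its own. The energies are the RGD1 data set's own, at B3LYP-D3/TZVP; the set assigned each saddle point to its reaction with a trained classifier and reports no path followed from any of them at a DFT level; bond orders and charges are ours, at B3LYP-D3(BJ)/def2-SVP on the data set's geometries. The blind forecast that the barriers would rise in the order channel 3, channel 2 and channel 1 does not hold: in rising order of the barrier in electronic energy at B3LYP-D3/TZVP in the gas phase (above the reactant as the data set optimised it on its own): channel 1, 74.1 kcal/mol; channel 3, 80.9 kcal/mol; channel 2, 83.2 kcal/mol.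

Channel 1 has the smallest barrier of the channels told here. The gap to channel 3 deserves a line on the board: the barrier in electronic energy at B3LYP-D3/TZVP in the gas phase (above the reactant as the data set optimised it on its own) of channel 3 lies 6.8 kcal/mol above that of channel 1. For channel 2 we note that the barrier in electronic energy at B3LYP-D3/TZVP in the gas phase (above the reactant as the data set optimised it on its own) of channel 2 lies 9.1 kcal/mol above that of channel 1.

Let us take the saddle points one at a time, and ask how far each bond has come. By bond order is meant the Wiberg bond order in the IAO basis, at B3LYP-D3(BJ)/def2-SVP on the data set's geometries. Channel 3 shows lengths of 1.26 Å for C5-H9 and 1.47 Å for N9-H9 and 1.77 Å for C7-C5 at the transition state of channel 3. On average the three forming and breaking bonds stand at 54% of their change in bond order, and the saddle point has a synchronicity of 0.83 at the transition state of channel 3. On C7-C5 and the bonds to H9: at the transition state of channel 3, C5-H9 is further along than C7-C5, and at the transition state of channel 3, C7-C5 is less advanced than N9-H9.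

Channel 2 comes to lengths of 1.29 Å for C5-H9 and 1.48 Å for N9-H9 and 1.79 Å for C7-C5 at the transition state of channel 2. On average the three forming and breaking bonds stand at 54% of their change in bond order, and the saddle point has a synchronicity of 0.85 at the transition state of channel 2. Here, for the same bonds: at the transition state of channel 2, C7-C5 is less advanced than C5-H9, and at the transition state of channel 2, C7-C5 is less advanced than N9-H9.

Channel 1 has lengths of 1.24 Å for C5-H8 and 1.57 Å for C8-H8 and 1.77 Å for C7-C5 at the transition state of channel 1. On average the three forming and breaking bonds stand at 57% of their change in bond order, and the saddle point has a synchronicity of 0.81 at the transition state of channel 1. With H8 as the moving atom: C5-H8 is further along than C7-C5 at the transition state of channel 1, and at the transition state of channel 1, C7-C5 is less advanced than C8-H8.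

Across the three: the transition state is central in all three channels.

Now the reaction energies. In rising order of the reaction energy in electronic energy at B3LYP-D3/TZVP in the gas phase (between the molecules of the two sides, each as the data set optimised it on its own): channel 2, 11.1 kcal/mol, and channel 3, 11.1 kcal/mol, about the same; channel 1, 20.5 kcal/mol.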